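Which bonds change between the labelled atoms in the step `C[C@@H:5]1[O:2][O:8][O:7][C@@H:3]1C>>C[CH:5]=[O:2].C/[CH:3]=[O+:7]/[O-:8]`, and what does each part of the reactant become?

The bonds to break are C3-C5 and O8-O2, and C3-O7 and O2-C5 each rise to a double bond.

The step drawn here, read from left to right, is a cycloreversion of a primary ozonide to a carbonyl oxide and a carbonyl compound.

The reactant `C[C@@H:5]1[O:2][O:8][O:7][C@@H:3]1C` is a neutral five-membered ring of two carbons and three oxygens, and it holds single bonds alone. Going round the ring, C5 is bonded to O2, O2 to O8, O8 to O7, O7 to C3, and C3 back to C5. O8 is the middle oxygen of the three, with an oxygen neighbour on each side. C3 and C5 are the two ring carbons, and they stand next to each other. Each carries one methyl group and one hydrogen, and each is drawn as a stereocentre.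

The two bonds that break share no atom. Their loss opens the ring and divides its five atoms into two sets: C5 and O2 in one, C3, O7 and O8 in the other. The set of two atoms becomes the carbonyl compound `C[CH:5]=[O:2]`, in which C5 has a double bond to O2 and still bears its methyl group and its hydrogen. The set of three atoms becomes the carbonyl oxide `C/[CH:3]=[O+:7]/[O-:8]`, in which C3 has a double bond to O7 and still bears its methyl group and its hydrogen. O7 now carries a formal positive charge and stays bonded to O8, which is a terminal oxygen with a formal negative charge.

B3LYP-D3(BJ)/def2-SVP, gas phase, for energies, geometries and harmonic frequencies alike; in this class one molecule passes through the saddle point, and both barriers count from the reactant at its lowest located minimum.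

Vibrations keep half a quantum each even at absolute zero: the zero-point energy; its change on the way to the saddle point goes into the barrier.

A correction of -2.2 kcal/mol leads from 15.4 kcal/mol in electronic energy to 13.2 kcal/mol with zero-point energy.

In the 32 reactions counted for this class the median correction is -2.0 kcal/mol, four in five from -2.3 kcal/mol to -1.8 kcal/mol.

What to try on a further reaction of the class: take off 2.0 kcal/mol, allow a margin of 0.3 kcal/mol; at least four cases in five stayed inside that.

15.4 kcal/mol less 2.0 kcal/mol leaves 13.4 kcal/mol; computed: 13.2 kcal/mol; the gap, 0.2 kcal/mol, lies inside the margin.

How often such an estimate holds was counted on some computed cases of the class; for further cases it may hold less often.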